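`C[O:9][C:5](C)(C)[CH:6](C)N`

Look with me at the ring in which everything happens: at the saddle point the reacting atoms H6, C6, C5 and O9 form a ring of four atoms. Where do they come from? Take the reactant `C[O:9][C:5](C)(C)[CH:6](C)N`. C5 carries the methoxy oxygen O9 and two methyl groups; its neighbour C6 carries a methyl group, the amino group and H6. Now read the product `C[O:9][C:6](C)(N)[CH:5](C)C`. O9 sits on C6, and the former H6 sits on C5. You see that the two substituents have swapped places across the link between C5 and C6.

Which bonds does that take? C5-O9 breaks and C6-H6 breaks. C6-O9 forms and C5-H6 forms. That makes two bonds broken and two made, all in the same step, and the amino group and the methyl groups stay where they are drawn.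

Here is what you are to learn today. The saddle point and the minima on both sides of it were optimised once, at B3LYP-D3(BJ)/def2-SVP, and every other level is a single point on those structures. How high is the barrier for this swap? What does each of the other levels make of it? And what does the dispersion term contribute?

We need a convention for the energies. Note it down: barriers are counted from the minimum at the reactant end of the path; unless something else is named they are given in electronic energy, in the gas phase, at B3LYP-D3(BJ)/def2-SVP.

Start with the geometries' own level, where the swap costs a barrier of 81.1 kcal/mol in electronic energy above the minimum at the reactant end of the path at B3LYP-D3(BJ)/def2-SVP in the gas phase. Take the dispersion term away and you have a barrier of 81.8 kcal/mol in electronic energy above the minimum at the reactant end of the path at B3LYP/def2-SVP//B3LYP-D3(BJ)/def2-SVP in the gas phase. Next in line comes a barrier of 87.7 kcal/mol in electronic energy above the minimum at the reactant end of the path at M06-2X/def2-TZVP//B3LYP-D3(BJ)/def2-SVP in the gas phase. The remaining level yields a barrier of 84.9 kcal/mol in electronic energy above the minimum at the reactant end of the path at ωB97M-V/def2-TZVP//B3LYP-D3(BJ)/def2-SVP in the gas phase.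

What about the two ends of the path? The geometries' own level finds a -2.1 kcal/mol reaction energy in electronic energy between the minima at the two ends of the path at B3LYP-D3(BJ)/def2-SVP in the gas phase. Its partner lacking the dispersion term has a -1.8 kcal/mol reaction energy in electronic energy between the minima at the two ends of the path at B3LYP/def2-SVP//B3LYP-D3(BJ)/def2-SVP in the gas phase. Then you meet a -1.9 kcal/mol reaction energy in electronic energy between the minima at the two ends of the path at M06-2X/def2-TZVP//B3LYP-D3(BJ)/def2-SVP in the gas phase, and after it a -2.1 kcal/mol reaction energy in electronic energy between the minima at the two ends of the path at ωB97M-V/def2-TZVP//B3LYP-D3(BJ)/def2-SVP in the gas phase.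

Now the shifts, in the same order. On the dispersion question, at B3LYP-D3(BJ)/def2-SVP, in electronic energy, the D3(BJ) dispersion term moves the barrier, counted from the minimum at the reactant end of the path, by 0.7 kcal/mol, which counts as about the same. For the next level, going from B3LYP-D3(BJ)/def2-SVP to M06-2X/def2-TZVP//B3LYP-D3(BJ)/def2-SVP, in electronic energy in the gas phase, raises the barrier, counted from the minimum at the reactant end of the path, by 6.7 kcal/mol. And to finish, going from B3LYP-D3(BJ)/def2-SVP to ωB97M-V/def2-TZVP//B3LYP-D3(BJ)/def2-SVP, in electronic energy in the gas phase, raises the barrier, counted from the minimum at the reactant end of the path, by 3.8 kcal/mol.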